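How much does it matter which group sits on the benzene ring when these fused carboxylates lose carbon dioxide?

Let us begin with the one place that varies. A single position on the six-membered ring carries a different group in each of the four members: trifluoromethyl, tert-butyl, trifluoromethoxy and fluoro. All the rest of the molecule is drawn identically from member to member. Here is the trifluoromethyl member as a whole reaction, with its reacting atoms labelled: `FC(F)(F)c1cc[c:6]2c(c1)[c:5]([C:1](=[O:9])[O-:8])[n:7][o:3]2>>[O:9]=[C:1]=[O:8].FC(F)(F)c1cc[c:6]([O-:3])c([C:5]#[N:7])c1`. The labels run the same way in the other three members, as you can check on the tert-butyl reactant, `CC(C)(C)c1cc[c:6]2c(c1)[c:5]([C:1](=[O:9])[O-:8])[n:7][o:3]2`.

Take the reactant slowly, one ring at a time. It consists of two fused rings: a five-membered ring that contains a nitrogen and an oxygen bonded to each other, and a six-membered ring made of carbons alone. Now put the labels on. The carboxylate group, with C1 at its centre and O8 and O9 attached, hangs on C5, and C5 is the ring carbon bonded to N7. N7 is bonded to O3, and O3 is bonded to C6, one of the two carbons shared by the rings. The negative charge is drawn on O8.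

Which bonds change? Compare the two sides of the arrow. Two bonds break, C1-C5 and N7-O3, and the drawing shows no new bond between atoms that were apart. C1 departs with O8 and O9 as carbon dioxide, and O8-C1 rises to a double bond. C5 and N7 stay on the six-membered ring as the cyano group, joined now by a triple bond. O3 stays on C6 and carries the negative charge in the product. So the charge as drawn has moved from the carboxylate oxygen to the oxygen on the six-membered ring. The six-membered ring itself remains whole. The calculation follows each member over one step with one transition state.

Now find the varied group. Walk round the six-membered ring from C6 and you pass two carbons bearing hydrogen, then reach the carbon with the group. That carbon is para to C6. Walk the other way, from the fused carbon that holds C5, and you pass one carbon bearing hydrogen before you reach the same place. The group is therefore meta to that fused carbon. It is bonded to none of the labelled atoms, and it appears in the same place in every product. In the fluoro member, for example, the product is `N#Cc1cc(F)ccc1[O-]`, with the fluorine para to the oxygen and meta to the cyano group.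

The four groups can be sorted by what is drawn. One way is by the atom that joins the group to the ring. That atom is a carbon in the trifluoromethyl and tert-butyl members and an oxygen in the trifluoromethoxy member, while the fluoro member has the fluorine directly on the ring. Another way is by the element fluorine itself, which appears in three of the groups and is absent from tert-butyl.

That leaves three open questions. How high is the climb from each reactant? What do C1-C5 and N7-O3 look like at the transition state? And which other quantity moves from member to member along with the barrier?

A word on what the energies mean: unless something else is named, an energy here is an electronic energy at ωB97M-V/def2-TZVP on geometries from B3LYP-D3(BJ)/ma-def2-SVP (with p functions on hydrogen) in a conductor-like polarizable continuum model of acetonitrile, and a barrier is counted from the minimum at the reactant end of the path; the geometries were optimised in that medium too.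

Begin with the two members whose groups are joined through carbon. In the calculation, the barrier in electronic energy above the minimum at the reactant end of the path at ωB97M-V/def2-TZVP//B3LYP-D3(BJ)/ma-def2-SVP (with p functions on hydrogen) in a conductor-like polarizable continuum model of acetonitrile for the trifluoromethyl member, 26.6 kcal/mol, is lower than that for the tert-butyl member, 29.0 kcal/mol. Then take the other two, where the barrier in electronic energy above the minimum at the reactant end of the path at ωB97M-V/def2-TZVP//B3LYP-D3(BJ)/ma-def2-SVP (with p functions on hydrogen) in a conductor-like polarizable continuum model of acetonitrile for the fluoro member, 29.5 kcal/mol, is higher than that for the trifluoromethoxy member, 28.0 kcal/mol. Over the whole series the spread comes to a range of 2.9 kcal/mol between the lowest and the highest value of the barrier in electronic energy above the minimum at the reactant end of the path at ωB97M-V/def2-TZVP//B3LYP-D3(BJ)/ma-def2-SVP (with p functions on hydrogen) in a conductor-like polarizable continuum model of acetonitrile in the series.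

Next, the transition state, and here we need a note on the quantities used: the bond orders are of Wiberg's kind, in the IAO basis and the charges are IAO charges, at B3LYP-D3(BJ)/ma-def2-SVP (with p functions on hydrogen). As for its place along the path, the transition state is central in all four members. Look at the two breaking bonds member by member: C1-C5 has made 44% of its change in bond order at the transition state of the trifluoromethyl member, and N7-O3 has made 65% of its change in bond order. At the transition state of the trifluoromethyl member, N7-O3 is further along than C1-C5. The tert-butyl reactant comes next: C1-C5 has made 46% of its change in bond order at the transition state of the tert-butyl member, and N7-O3 has made 68% of its change in bond order. Then the group joined through oxygen: C1-C5 has made 45% of its change in bond order at the transition state of the trifluoromethoxy member, and N7-O3 has made 66% of its change in bond order. With fluorine directly on the ring, C1-C5 has made 46% of its change in bond order at the transition state of the fluoro member, and N7-O3 has made 67% of its change in bond order. At the transition state of the fluoro member, C1-C5 is less advanced than N7-O3.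

What about the two atoms that are parting from each other, N7 and O3? Their charges can be set side by side across the series. The calculation has N7 with a charge of -0.20 e at the transition state of the trifluoromethyl member and O3 with a charge of -0.49 e. Beside these stand N7 with a charge of -0.23 e at the transition state of the tert-butyl member and O3 with a charge of -0.53 e. Then come N7 with a charge of -0.21 e at the transition state of the trifluoromethoxy member and O3 with a charge of -0.50 e. The remaining pair is N7 with a charge of -0.21 e at the transition state of the fluoro member and O3 with a charge of -0.52 e.

Now the reaction energies, taken from one end of the path to the other. In rising order of the reaction energy in electronic energy between the minima at the two ends of the path at ωB97M-V/def2-TZVP//B3LYP-D3(BJ)/ma-def2-SVP (with p functions on hydrogen) in a conductor-like polarizable continuum model of acetonitrile: the trifluoromethyl member, -27.7 kcal/mol; the trifluoromethoxy member, -25.5 kcal/mol, and the tert-butyl member, -25.0 kcal/mol, about the same; the fluoro member, -23.1 kcal/mol.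

Does the reaction energy go along with the barrier here?

Among the four members, in every pair that differs in both, the lower barrier in electronic energy above the minimum at the reactant end of the path at ωB97M-V/def2-TZVP//B3LYP-D3(BJ)/ma-def2-SVP (with p functions on hydrogen) in a conductor-like polarizable continuum model of acetonitrile goes with the lower reaction energy between the minima at the two ends of the path.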